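In `Fc1ccc([C@H:6]([CH:5]=[CH2:1])[O:9][C:7](C(F)(F)F)=[NH:8])cc1>>Fc1ccc(/[CH:6]=[CH:5]/[CH2:1][NH:8][C:7](C(F)(F)F)=[O:9])cc1`, which bonds have to be made and broken, and what sits at each reacting atom?

N8-C1 is the bond to make, and O9-C6 is the bond to break. As drawn, from left to right, this step is a [3,3]-sigmatropic rearrangement of an allylic imidate to an amide (the Overman type).

On the left stands the imidate. Its C6 is a stereocentre, and it carries one hydrogen, a para-fluorophenyl ring, O9 and C5. C5 bears one hydrogen and is joined by a double bond to C1, a methylene end. O9 links C6 to C7, and C7 carries a trifluoromethyl group and a double bond to N8, which bears one hydrogen. The six reacting atoms form an open chain here, running N8, C7, O9, C6, C5, C1, and the new bond N8-C1 joins its two ends.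

On the right stands the amide. N8 bears one hydrogen and has C7 and C1 as its neighbours. C7 carries the trifluoromethyl group and a double bond to O9. C1 is now a methylene group between N8 and C5. C6 bears one hydrogen and the para-fluorophenyl ring, and it is no stereocentre on this side. Its double bond to C5 is drawn trans, with the ring and C1 on opposite sides.

Within the chain, C7-O9 rises to a double bond and N8-C7 drops to a single bond. C6-C5 rises to a double bond and C5-C1 drops to a single bond.

Both levels are run on one set of geometries, from B3LYP-D3(BJ)/def2-SVP; all energies are electronic energies in the gas phase; reaction energies are differences between the reactant and the product, each at its lowest located minimum. The reaction energy of this step is -23.0 kcal/mol at B3LYP-D3(BJ)/def2-SVP, -21.3 kcal/mol at B3LYP-D3(BJ)/def2-TZVP: a shift of +1.7 kcal/mol. For this class (279 counted steps), the shift has a median of +1.6 kcal/mol, eight of ten from +0.6 kcal/mol to +2.5 kcal/mol; this step, one of those counted, lies inside that span. For a further step of this class, the estimate of the reaction energy at B3LYP-D3(BJ)/def2-TZVP is the value at B3LYP-D3(BJ)/def2-SVP plus 1.6 kcal/mol, with a margin of 1.0 kcal/mol, as far as that span reaches from the median; the margin tells how well the one level can stand in for the other in this class, not how accurate either is. On this step: -23.0 kcal/mol plus 1.6 kcal/mol gives -21.4 kcal/mol; the calculation at B3LYP-D3(BJ)/def2-TZVP has -21.3 kcal/mol, 0.1 kcal/mol away, inside the margin.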